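`[CoH:1]<-1(<-[C-]#[O+])(<-[C-]#[O+])(<-[CH2:3]=[CH:2]1CSc1nsc(n1)NC(=S)Nc1cc(C(F)(F)F)c(Cl)cc1)<-[P:5](C)(C)C`

The organic partner is a thiourea with a chloro and trifluoromethyl phenyl ring on one nitrogen and a thiadiazole ring on the other. That thiadiazole carries a thioether ending in an allyl group, and the alkene of this group, C2-C3, sits side-on on cobalt, Co1, which also carries a hydride, H1. Here is the step, from the alkene hydride complex to the cobalt alkyl: `[CoH:1]<-1(<-[C-]#[O+])(<-[C-]#[O+])(<-[CH2:3]=[CH:2]1CSc1nsc(n1)NC(=S)Nc1cc(C(F)(F)F)c(Cl)cc1)<-[P:5](C)(C)C>>[Co:1]([CH2:3][CH2:2]CSc1nsc(NC(Nc2ccc(Cl)c(c2)C(F)(F)F)=S)n1)(<-[C-]#[O+])(<-[P:5](C)(C)C)<-[C-]#[O+]`. In kind, the step is an insertion of an alkene into a cobalt-hydrogen bond that gives the linear alkyl. At the start Co1 holds trimethylphosphine and two carbon monoxide ligands. C3 is the terminal alkene carbon, and C2 carries the chain to the sulfur. C2-H1 forms, and Co1-H1 and Co1-C2 pass into an agostic contact. C3 stays on Co1 as the alkyl carbon, and the thiourea and both rings are bystanders. The neural network potential OrbMol v2 produced the energies and structures; OrbMol v2 aims to copy ωB97M-V/def2-TZVPD, and a small network taught at this level on like steps corrected geometries and energies alike. Now for what the drawing leaves open, colleague. Must the alkene turn before the hydrogen can move? At the start the alkene is already lined up with the bond from Co1 to H1. Does the phosphine change its seat on the metal? On Co1, P5 starts beside H1, and at the end it still stands beside H1. Does the metal keep a hold on H1 once it has moved? At the end H1 and C2 are held by Co1 in an agostic contact that is not drawn. Which spin state was used? The complex was taken as a singlet at all three points. Were other arrangements around the metal computed? Forms with the ligands rearranged were not computed. Did another part of the molecule get a trial? No other reactive group of the molecule was tested. Now the shape at the three points. Co1-H1 moves from 1.47 Å at the outset to 1.50 Å at the top and to 1.73 Å at the finish, and at the outset Co1-C2 is 2.15 Å, at the top 2.11 Å, at the finish 2.20 Å. C2-C3 passes from 1.38 Å at the outset to 1.41 Å at the top and to 1.50 Å at the finish, while C2-H1 is 1.59 Å at the top and 1.17 Å at the finish. Co1-C3 is 2.05 Å at the top and 1.95 Å at the finish, and the angle C3-Co1-H1 is 88° at the top. Co1-P5 is 2.19 Å at the top, against 2.17 Å at the outset and 2.22 Å at the finish. The energies come last. Gas-phase electronic energy is meant, counted from the starting minimum. The top is a saddle point 1.4 kcal/mol above the start. One initial conformer lies behind the barrier. The end lies 3.8 kcal/mol below the start, and the finish faces a barrier of 5.2 kcal/mol for the way back. One barrier of the step, forward or back, is near the error of the method. Zero-point energy is not part of the electronic energies, and a hydrogen moves in this step. The calculation did not choose which carbon ends on cobalt; the drawing set it.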